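`O[C@H:5]1[CH:4]=[CH:7][C@@H:1]1O`

A hydroxyl group sits on C5 and another on C1, the two saturated carbons of the ring, and these two carbons are bonded to each other in the reaction `O[C@H:5]1[CH:4]=[CH:7][C@@H:1]1O>>O/[CH:5]=[CH:4]/[CH:7]=[CH:1]/O`. The steps classed with this one are steps that start from one molecule, taken from a public data set and computed anew; they share one pattern of bonds with it: a carbon-carbon bond breaks, two carbon-carbon single bonds become double bonds and a carbon-carbon double bond becomes a single bond. Membership goes by the changing bonds and by which of them share an atom, not by what else the molecule bears; the largest member has 10 non-hydrogen atoms. The reactant is a cyclobutene with two hydroxyl groups: a ring of four carbons in which C4 and C7 share the double bond, C5 is joined to C4 and C1 is joined to C7. Each of C5 and C1 bears one hydrogen beside its hydroxyl group and is a stereocentre as drawn. Each of C4 and C7 bears one hydrogen, and the nearest oxygen stands on the neighbouring ring carbon. The two oxygen atoms thus sit one on each carbon of the bond that is lost. Reactant and product are isomers, since one molecule opens and no atom enters or leaves. C5-C1 breaks, and the ring opens. C5-C4 rises to a double bond, C1-C7 rises to a double bond, and C4-C7 drops to a single bond. At the saddle point C5, C4, C7 and C1 form a ring of four atoms. The product is an open-chain butadiene: C5 and C1 are now its terminal alkene carbons, each bearing one hydrogen and one hydroxyl group, and both new double bonds are drawn trans. Both barriers count from the minimum at the reactant end of the path, at B3LYP-D3(BJ)/def2-SVP, with geometries and harmonic frequencies of that level, as an ideal gas at 298.15 K and 1 atm; in this class one molecule passes through the saddle point. To reach a free energy of activation the electronic barrier is corrected for zero-point energy, for thermal enthalpy and, through minus the temperature times its change, for entropy. This step's barrier goes from 16.8 kcal/mol in electronic energy to 16.0 kcal/mol in free energy: by -0.8 kcal/mol. 35 steps of the class are counted: their median correction is -1.6 kcal/mol, and four of five run from -2.6 kcal/mol to -1.0 kcal/mol; this step's correction lies over that range. With only the electronic barrier of a further step in hand: take off 1.6 kcal/mol, keep 1.0 kcal/mol as margin; at least four of five counted steps lay inside. Applied here the rule yields 15.2 kcal/mol, the calculation 16.0 kcal/mol; that leaves 0.8 kcal/mol, which is inside the margin; the margin is the greater distance from the median to an end of the range, so a step past the end nearer the median may still fall inside it.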